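The bonds to be made and those to be reduced are named by the atom labels of the drawn reaction: `c1ccc(C[N:6]=[N+:5]=[N-:9])cc1.C[C:1]1=[CH:7]C1>>C[C@@:1]12C[C@@H:7]1[N:9]=[N:5][N:6]2Cc1ccccc1`. As drawn, from left to right, this step is a 1,3-dipolar cycloaddition of an azide to an alkene. On the left stand two molecules. Benzyl azide is a chain of three nitrogen atoms, N6, N5 and N9, with the benzyl group on N6, a formal positive charge on N5 and a formal negative charge on N9. Methylcyclopropene is a three-membered carbon ring whose double bond joins C1 and C7; C1 bears the methyl group, C7 bears one hydrogen, and an unlabelled methylene carbon closes the ring. On the right stands one bicyclic molecule. N6-C1 forms as a new bond, and N9-C7 forms as a new bond. C1-C7 drops to a single bond, and N6-N5 drops to a single bond. The new ring has five atoms, C1, C7, N9, N5 and N6, with a double bond between N9 and N5 and no formal charge on any nitrogen. The three-membered ring is fused to it along C1-C7. In the product, C1 carries the methyl group and N6 carries the benzyl group. C1 and C7 are drawn as stereocentres. The geometries come from B3LYP-D3(BJ)/def2-SVP and stay the same at both levels; each reaction energy is taken between the separate, relaxed molecules of the two sides; electronic energies in the gas phase are used throughout. This step's reaction energy is -54.1 kcal/mol at B3LYP-D3(BJ)/def2-SVP and -46.8 kcal/mol at B3LYP-D3(BJ)/def2-TZVP: the reaction energy shifts by +7.3 kcal/mol. For this class (636 counted steps), the shift has its median at +6.8 kcal/mol; +6.1 kcal/mol to +8.1 kcal/mol holds eight of ten; this step, one of those counted, lies inside that span. On a further step of the class, the reaction energy at B3LYP-D3(BJ)/def2-TZVP is estimated as the one at B3LYP-D3(BJ)/def2-SVP plus 6.8 kcal/mol, usually to within 1.3 kcal/mol, as far as that span reaches from the median; it is the shift's spread that the margin measures: how near either level comes to the true value is another matter. Applied to this step, the rule turns -54.1 kcal/mol into -47.3 kcal/mol (plus 6.8 kcal/mol); the calculation at B3LYP-D3(BJ)/def2-TZVP has -46.8 kcal/mol; the difference, 0.5 kcal/mol, is inside the margin.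

How often such an estimate holds was counted on some computed cases of the class; for further cases it may hold less often.

On the same geometries the more reliable ωB97M-V/def2-TZVP gives this step a reaction energy of -56.5 kcal/mol.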